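The forecaster could see the structures, the bonds that change, the level of theory and the medium; it could see no number of the calculation. The step as drawn is `C=[C:3](C)[N:9](C)/[CH:5]=[CH:1]\O>>C=[C:3](C)[CH:1](O)/[CH:5]=[N:9]/C`. On the left, N9 carries a methyl group and is bonded to C3 and to C5. C3 is an alkene carbon with a methyl group and a terminal methylene, C5 is double-bonded to C1, and C1 bears the hydroxyl group. On the right, C3 is bonded to C1, which keeps its hydroxyl group, and C5 is double-bonded to N9. C3-C1 forms and N9-C3 breaks, while C5-C1 drops to a single bond and N9-C5 rises to a double bond. The reacting atoms C3, N9, C5 and C1 form a ring of four atoms at the transition state.

The forecaster pictured C3 migrating from N9 to C1 in one concerted motion. The forecaster judged C1 a reasonable acceptor on the mistaken premise that its hydroxyl group should make it electron rich; that group enriches the far carbon, C5, and it is N9 that enriches C1. The forecaster expected some allyl-cation-like character on the migrating fragment to help a bit, but was mistaken, since that fragment is bound through the alkene carbon C3 and is vinylic, not allylic. It reasoned that a shift of this kind through a ring of four atoms would be orbitally disfavoured. It thought that partial zwitterionic character should ease that penalty only somewhat. The forecaster judged the height of the barrier from that balance. The forecaster reasoned that trading an enol and an enamine for an imine and an allylic alcohol would be a clear gain. It inferred that the transition state should not be very late, and it pictured a tight four-centre arrangement with both bonds stretched. The forecaster concluded that the transition state would be central, with the forming C3-C1 slightly longer than the breaking N9-C3.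

For the energies that follow, barriers are counted from the minimum at the reactant end of the path; unless something else is named they are given in electronic energy, in the gas phase, at ωB97M-V/def2-TZVP//B3LYP-D3(BJ)/def2-SVP. The calculation gives a 64.9 kcal/mol barrier in electronic energy above the minimum at the reactant end of the path at ωB97M-V/def2-TZVP//B3LYP-D3(BJ)/def2-SVP in the gas phase. The blind forecast of 39.0 kcal/mol for the barrier in electronic energy above the minimum at the reactant end of the path at ωB97M-V/def2-TZVP//B3LYP-D3(BJ)/def2-SVP in the gas phase lies 25.9 kcal/mol under the calculated value. The overall balance of the step is a -2.7 kcal/mol reaction energy in electronic energy between the minima at the two ends of the path at ωB97M-V/def2-TZVP//B3LYP-D3(BJ)/def2-SVP in the gas phase.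

The geometry of the ring comes next. The optimised structure has a C3-C1 distance of 1.87 Å at the transition state. The forecast of 2.15 Å for C3-C1 is 0.28 Å longer than the calculated value. The path ends with a C3-C1 distance of 1.53 Å at the product end of the path. Along the breaking bond, the path runs from an N9-C3 distance of 1.40 Å at the reactant end of the path to an N9-C3 distance of 1.49 Å at the transition state. The forecast of 2.00 Å for N9-C3 is 0.51 Å longer than the calculated value.

For how far each bond has changed, the bond orders are of Wiberg's kind, in the IAO basis and the charges are IAO charges, at B3LYP-D3(BJ)/def2-SVP. The transition state shows a C3-C1 bond order of 0.59 at the transition state and an N9-C3 bond order of 0.88. The other two bonds of the ring carry an N9-C5 bond order of 1.58 and a C5-C1 bond order of 1.12. C3-C1 has covered 60% of the way to its product bond order, while N9-C3 has covered 21% of the way to its product bond order. At the transition state, N9-C3 is less advanced than C3-C1, and along the path C3-C1 changes before N9-C3. The path runs in two stages through a single transition state, with no minimum between them. On average the two forming and breaking bonds stand at 41% of their change in bond order at the transition state. The blind forecast that the transition state would be central holds: this is a central transition state.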